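Question: for the ring closure of `N[c:2]1[cH:7][cH:4][cH:9][nH]1` to `N[C@@]12C=C[C@@H]1N2`, how far does the computed barrier differ from one level of theory to another?

One bond is made: C2-C9 forms, joining the two carbon atoms that flank the ring nitrogen. No bond breaks. In the drawn structures C2-C7 drops to a single bond, C7-C4 rises to a double bond, and C4-C9 drops to a single bond. With labels the step is `N[c:2]1[nH][cH:9][cH:4][cH:7]1>>N[C@:2]12N[C@H:9]1[CH:4]=[CH:7]2`. The reactant is a five-membered ring that carries an amino group on C2. In the product the new bond divides that ring in two: a three-membered ring of C2, C9 and the nitrogen, and a four-membered ring of C2, C7, C4 and C9, which share the C2-C9 bond.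

The saddle point and the minima on both sides of it were optimised at B3LYP-D3(BJ)/def2-SVP in the gas phase; every other level enters as a single point on those structures. Three things are open. What does the dispersion term do to the barrier? What does each of the other levels do to it? How high is the barrier at each level?

An energy needs its convention, which is this: barriers are counted from the minimum at the reactant end of the path; unless something else is named they are given in electronic energy, in the gas phase, at B3LYP-D3(BJ)/def2-SVP.

The dispersion term comes up next: at B3LYP-D3(BJ)/def2-SVP, in electronic energy, the D3(BJ) dispersion term moves the barrier, counted from the minimum at the reactant end of the path, by 0.2 kcal/mol, which counts as about the same. Then the hybrid meta level with the triple-zeta basis: going from B3LYP-D3(BJ)/def2-SVP to M06-2X/def2-TZVP//B3LYP-D3(BJ)/def2-SVP, in electronic energy in the gas phase, moves the barrier, counted from the minimum at the reactant end of the path, by 0.9 kcal/mol, which counts as about the same. For the range-separated level with the same triple-zeta basis, going from B3LYP-D3(BJ)/def2-SVP to ωB97M-V/def2-TZVP//B3LYP-D3(BJ)/def2-SVP, in electronic energy in the gas phase, lowers the barrier, counted from the minimum at the reactant end of the path, by 1.9 kcal/mol.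

Now the barriers themselves, in the same order of levels. With the dispersion term left out, the calculation finds a barrier in electronic energy above the minimum at the reactant end of the path at B3LYP/def2-SVP//B3LYP-D3(BJ)/def2-SVP in the gas phase that comes to 92.4 kcal/mol. The next single point yields a barrier in electronic energy above the minimum at the reactant end of the path at M06-2X/def2-TZVP//B3LYP-D3(BJ)/def2-SVP in the gas phase that comes to 91.7 kcal/mol. The remaining single point comes out with a barrier in electronic energy above the minimum at the reactant end of the path at ωB97M-V/def2-TZVP//B3LYP-D3(BJ)/def2-SVP in the gas phase that comes to 90.7 kcal/mol.

How does the product stand against the reactant in energy? The geometry's own level has a reaction energy of 76.6 kcal/mol in electronic energy between the minima at the two ends of the path at B3LYP-D3(BJ)/def2-SVP in the gas phase. Left without its dispersion term, it has a reaction energy of 76.3 kcal/mol in electronic energy between the minima at the two ends of the path at B3LYP/def2-SVP//B3LYP-D3(BJ)/def2-SVP in the gas phase. The two triple-zeta single points give a reaction energy of 71.6 kcal/mol in electronic energy between the minima at the two ends of the path at M06-2X/def2-TZVP//B3LYP-D3(BJ)/def2-SVP in the gas phase and a reaction energy of 71.0 kcal/mol in electronic energy between the minima at the two ends of the path at ωB97M-V/def2-TZVP//B3LYP-D3(BJ)/def2-SVP in the gas phase.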